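The bonds to make and break are read off the labels of the reaction as drawn: `CC[CH2:1]O[C:4](N)=[O:3]>>CC[C@H:1]1O[C@@:4]1(N)[OH:3]`. A class here gathers steps in which the same bonds change; in this step a carbon-carbon bond forms, a hydrogen-oxygen bond forms, a carbon-hydrogen bond breaks and a carbon-oxygen double bond becomes a single bond; its fellow members are steps that start from one molecule, from two public data sets, recomputed here. The class takes in which changing bonds share an atom and leaves out all else in a structure; in size the members go up to 10 non-hydrogen atoms.

C1-C4 and O3-H1 form, and C1-H1 breaks. C4-O3 drops to a single bond. The one starting molecule is propyl carbamate, `CC[CH2:1]O[C:4](N)=[O:3]`, and it carries no formal charge. Its three-carbon chain ends at C1, a methylene carbon bearing an ethyl group, the chain oxygen and two hydrogens, one of which is H1. The chain oxygen links C1 to C4, the carbamate carbon. Besides that oxygen, C4 bears O3 as its carbonyl oxygen and an unsubstituted amino group. C1 and C4 are therefore two bonds apart through the chain oxygen, and O3 stands on C4, at the far end of the molecule's carbamate unit from H1. At the saddle point, C1, C4, O3 and H1 make up a ring of four atoms. The product, `CC[C@H:1]1O[C@@:4]1(N)[OH:3]`, is an epoxide with a new three-membered ring of C1, C4 and the former chain oxygen. In it C1 bears the ethyl group and one hydrogen, C4 bears the amino group and a new hydroxyl group made of O3 and the former H1, and both carbons are drawn as stereocentres.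

B3LYP-D3(BJ)/def2-SVP for energies, geometries and harmonic frequencies alike, an ideal gas at 298.15 K and 1 atm; in this class one molecule passes through the saddle point, and barriers count from the minimum at the reactant end of the path. From electronic to Gibbs free energy a barrier adds three changes: zero-point energy, thermal enthalpy, and entropy times minus the temperature. A correction of -0.6 kcal/mol leads from this step's barrier of 85.0 kcal/mol in electronic energy to 84.4 kcal/mol in free energy. 96 steps of the class are counted: their median correction is -2.3 kcal/mol, and four of five run from -3.3 kcal/mol to -1.1 kcal/mol; this step's correction lies over that range. The rule to carry over: electronic barrier less 2.3 kcal/mol gives the barrier in free energy, within 1.2 kcal/mol for at least four in five counted steps. The rule's answer for this step is 82.7 kcal/mol, the calculated barrier 84.4 kcal/mol; they part by 1.7 kcal/mol: outside the margin.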